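How high is the barrier of the step `CC/[CH:2]=[N+:5](/C)[CH2-:7].CO/[CH:4]=[CH:6]/C>>CC[C@H:2]1[N:5](C)[CH2:7][C@@H:4](OC)[C@@H:6]1C`, and how does its value depend on the kind of energy and on the point from which it is counted?

C2 carries an ethyl group and is double-bonded to N5, which bears a methyl group, the formal positive charge and the methylene end C7 with its formal negative charge. In the other partner, C4 carries a methoxy group and C6 a methyl group. C2-C6 and C7-C4 form, and the product `CC[C@@H:2]1[C@@H:6](C)[C@H:4](OC)[CH2:7][N:5]1C` has a ring of five atoms. C2-N5 and C6-C4 drop to single bonds. As drawn, from left to right, this step is a 1,3-dipolar cycloaddition of an azomethine ylide to an alkene.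

The forecaster reasoned that the ylide and the alkene are both electron-rich. It reasoned that the methoxy group pushes density into the alkene. The pairing of the ylide's filled orbital with the alkene's empty orbital should be weaker than with an electron-poor acceptor. The barrier should therefore be higher than for an activated alkene. The forecaster argued that the reactivity of the dipole would keep it in check. The forecaster reasoned that two pi bonds and a charge-separated ylide give way to two strong sigma bonds. It expected a strong release of energy. The loss of charge separation should add to it. Substituents on the three neighbouring stereocentres should take a part back.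

Energies are given in electronic energy at ωB97M-V/def2-TZVP//B3LYP-D3(BJ)/def2-SVP in the gas phase and a barrier is counted from the separated molecules, unless something else is named. For this saddle point the calculation finds a barrier that comes to 5.7 kcal/mol above the separated molecules, in electronic energy at ωB97M-V/def2-TZVP//B3LYP-D3(BJ)/def2-SVP in the gas phase. The blind forecast of 13.0 kcal/mol for the barrier in electronic energy above the separated molecules at ωB97M-V/def2-TZVP//B3LYP-D3(BJ)/def2-SVP in the gas phase came out 7.3 kcal/mol too high.

Zero-point energy is the vibrational energy that a molecule keeps even in its lowest state. With this term included, the step has a barrier that comes to 7.5 kcal/mol above the separated molecules, in electronic energy with zero-point energy at ωB97M-V/def2-TZVP//B3LYP-D3(BJ)/def2-SVP in the gas phase. The enthalpy count stands at a barrier that comes to 6.8 kcal/mol above the separated molecules, in enthalpy at ωB97M-V/def2-TZVP//B3LYP-D3(BJ)/def2-SVP in the gas phase. Free energy is the next kind, with a barrier that comes to 21.0 kcal/mol above the separated molecules, in free energy (harmonic, 1 atm) at ωB97M-V/def2-TZVP//B3LYP-D3(BJ)/def2-SVP in the gas phase. At B3LYP-D3(BJ)/def2-SVP in the gas phase, free energy (harmonic, 1 atm) in place of electronic energy raises the barrier, counted from the separated molecules, by 15.3 kcal/mol. The treatment of low modes gives a barrier that comes to 21.1 kcal/mol above the separated molecules, in free energy (low modes after Grimme, 1 atm) at ωB97M-V/def2-TZVP//B3LYP-D3(BJ)/def2-SVP in the gas phase. The standard state comes next, and the harmonic treatment gives a barrier that comes to 19.1 kcal/mol above the separated molecules, in free energy (harmonic, 1 M) at ωB97M-V/def2-TZVP//B3LYP-D3(BJ)/def2-SVP in the gas phase. With the low modes treated as before, the step has a barrier that comes to 19.2 kcal/mol above the separated molecules, in free energy (low modes after Grimme, 1 M) at ωB97M-V/def2-TZVP//B3LYP-D3(BJ)/def2-SVP in the gas phase.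

All of these count from the separated molecules. The two partners also form a complex at the reactant end of the path, and this offers a second starting point. From this complex the step has a barrier that comes to 8.0 kcal/mol above the complex of the two partners, in electronic energy at ωB97M-V/def2-TZVP//B3LYP-D3(BJ)/def2-SVP in the gas phase. Free energy from the same point gives a barrier that comes to 10.7 kcal/mol above the complex of the two partners, in free energy (low modes after Grimme, 1 atm) at ωB97M-V/def2-TZVP//B3LYP-D3(BJ)/def2-SVP in the gas phase.

The path has a reaction energy that comes to -64.8 kcal/mol between the minima at the two ends of the path, in electronic energy at ωB97M-V/def2-TZVP//B3LYP-D3(BJ)/def2-SVP in the gas phase. The step also shows a reaction energy that comes to -57.9 kcal/mol between the minima at the two ends of the path, in electronic energy at B3LYP-D3(BJ)/def2-SVP in the gas phase. The two sides show a reaction energy that comes to -67.1 kcal/mol between the separate, relaxed molecules of the two sides, in electronic energy at ωB97M-V/def2-TZVP//B3LYP-D3(BJ)/def2-SVP in the gas phase. The blind forecast of -52.0 kcal/mol for the reaction energy in electronic energy between the separate, relaxed molecules of the two sides at ωB97M-V/def2-TZVP//B3LYP-D3(BJ)/def2-SVP in the gas phase came out 15.1 kcal/mol too high.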